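The step at issue is `C[NH+:4](C)/[C:1](=C\F)[O-:7].[OH2:6]>>C[N:4](C)/[C:1](=C\F)[OH:7].[OH2:6]`. On the left, N4 carries two methyl groups and the proton H4, and it bears a positive formal charge. It is bonded to C1, which also holds O7, with a negative formal charge, and a double bond to a carbon that bears a fluorine. The second partner is a water molecule, with O6 and H6 as its reacting atoms. On the right, N4 is neutral and keeps its two methyl groups, O7 is a neutral hydroxyl oxygen holding the former H6, and a water molecule again stands beside it, now built on O6 and H4.

As drawn, from left to right, this step is a proton transfer step of an addition of a nitrogen nucleophile to a heterocumulene (the proton moves in the zwitterion over one relay molecule).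

Read across the arrow, H4-N4 breaks, H4-O6 forms, O6-H6 breaks and O7-H6 forms. The oxygen O6 receives one proton and hands on another. Two questions are open. How high does the saddle point between these ends stand? And what does that height depend on: the point it is counted from, the level of theory, the medium?

The setting, unless another is named: electronic energy, ωB97M-V/def2-TZVP//B3LYP-D3(BJ)/ma-def2-SVP (with p functions on hydrogen), a conductor-like polarizable continuum model of water, with a barrier measured from the separated molecules; the geometries were optimised in that medium too. On that footing the saddle point stands at a 5.1 kcal/mol barrier above the separated molecules, in electronic energy at ωB97M-V/def2-TZVP//B3LYP-D3(BJ)/ma-def2-SVP (with p functions on hydrogen) in a conductor-like polarizable continuum model of water.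

Two separated molecules are one possible zero. The partners also form a complex at the reactant end of the path, and this minimum is a starting point of its own. Counted from it, the same saddle point has a 9.7 kcal/mol barrier above the complex of the two partners, in electronic energy at ωB97M-V/def2-TZVP//B3LYP-D3(BJ)/ma-def2-SVP (with p functions on hydrogen) in a conductor-like polarizable continuum model of water.

How far apart do these two zeros lie on the level of the geometries? Counted from the complex of the two partners the barrier in electronic energy at B3LYP-D3(BJ)/ma-def2-SVP (with p functions on hydrogen) in a conductor-like polarizable continuum model of water is 5.1 kcal/mol higher than counted from the separated molecules. One caution: in a basis of this size each partner borrows the other's basis functions once the two are close, which lowers the complex and the transition state by a few kcal/mol against the separated molecules (basis-set superposition).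

The next thing to vary is the level of theory, with the structures held in place. What does each level make of the same saddle point? Level after level on the same structures (the saddle point and the minima on both sides, from B3LYP-D3(BJ)/ma-def2-SVP (with p functions on hydrogen)), the barrier in electronic energy above the separated molecules in a conductor-like polarizable continuum model of water reads 3.9 kcal/mol at B3LYP-D3(BJ)/ma-def2-SVP (with p functions on hydrogen), 4.6 kcal/mol at B3LYP-D3(BJ)/def2-TZVP, 2.8 kcal/mol at PBE0-D3(BJ)/def2-TZVP and 5.1 kcal/mol at ωB97M-V/def2-TZVP.

The medium comes last. How much of the height appears on passing into a continuum? Going from the gas phase to a conductor-like polarizable continuum model of dichloromethane at B3LYP-D3(BJ)/ma-def2-SVP (with p functions on hydrogen), both on the geometries optimised in a conductor-like polarizable continuum model of water, in electronic energy, raises the barrier, counted from the separated molecules, by 10.7 kcal/mol. With a second continuum, going from the gas phase to a conductor-like polarizable continuum model of acetonitrile at B3LYP-D3(BJ)/ma-def2-SVP (with p functions on hydrogen), both on the geometries optimised in a conductor-like polarizable continuum model of water, in electronic energy, raises the barrier, counted from the separated molecules, by 11.9 kcal/mol. With a third, going from the gas phase to a conductor-like polarizable continuum model of water at B3LYP-D3(BJ)/ma-def2-SVP (with p functions on hydrogen), both on the geometries optimised in a conductor-like polarizable continuum model of water, in electronic energy, raises the barrier, counted from the separated molecules, by 12.2 kcal/mol.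

Where does the step lead? It ends with a -2.2 kcal/mol reaction energy between the minima at the two ends of the path, in electronic energy at B3LYP-D3(BJ)/ma-def2-SVP (with p functions on hydrogen) in a conductor-like polarizable continuum model of water. The same ends also have a -3.9 kcal/mol reaction energy between the minima at the two ends of the path, in electronic energy at ωB97M-V/def2-TZVP//B3LYP-D3(BJ)/ma-def2-SVP (with p functions on hydrogen) in a conductor-like polarizable continuum model of water.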